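The forecaster could see the structures and which bonds change. It could see no number from the calculation. Here is the step: `C([C@@H]1C(C=C(C[C@H]1C)N([C:7](=[O:2])[O:8][C:6](C)([CH3:5])C)c1c(Cl)cccc1Cl)=O)(OCC)=O>>C1C(N(c2c(Cl)cccc2Cl)[C:7]([OH:2])=[O:8])=CC([C@@H](C(OCC)=O)[C@@H]1C)=O.[C:6](C)(=[CH2:5])C`. The reaction is a loss of isobutene from a tert-butyl carbamate.

I read the labels. C7 is the carbamate carbon, and O2 is its carbonyl oxygen. O8 links C7 to C6, the central carbon of the tert-butyl group. C5 is one of the methyl carbons on C6, and H5 sits on C5. The nitrogen also carries a dichlorophenyl ring and a six-membered enone ring. O2-H5 forms. O8-C6 breaks. C5-H5 breaks. C7-O2 turns into a single bond, while C7-O8 and C6-C5 each rise to a double bond.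

Now the forecast. The forecaster pictured one cyclic step with an ion-pair-like transition state. The forecaster reasoned that the tertiary C6 could carry positive charge. It expected O8-C6 to stretch well ahead of the proton transfer. It thought H5 would sit between C5 and O2, a little nearer to carbon. For the barrier, the forecaster argued from simple tert-butyl esters in the gas phase. It reasoned that the dichlorophenyl ring and the enone unit would pull the nitrogen lone pair away from the carbonyl. That should make the carbamate a better leaving group and O2 a little less basic. It expected a net lowering relative to a simple alkyl carbamate.

I turn to the calculation. A neural network potential named OrbMol v2 produced geometries and energies. The potential approximates ωB97M-V with def2-TZVPD. The electronic energies were corrected by a small network taught on related steps at the potential's target DFT level. Gas-phase electronic energy is meant, counted from the minimum at the start of the path.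

I take the overall energy first. This step has an 11.1 kcal/mol reaction energy between the minima at either end, where the products lie together as one complex. Now the height. The calculation gives a barrier of 39.7 kcal/mol, and the blind forecast of 38.0 kcal/mol for the barrier proved 1.7 kcal/mol too low. The barrier rests on a single initial conformer.

Next I look at the bonds, one at a time. I fix one convention. GFN2-xTB yielded the Wiberg bond orders. I begin with C7-O2, C7-O8 and C6-C5. I read a C7-O2 bond order of 1.37 at the saddle point, a C7-O8 bond order of 1.49 and a C6-C5 bond order of 1.36.

Then C5-H5. I note a C5-H5 separation of 1.09 Å at the path's reactant end and C5-H5 measuring 1.24 Å in the transition structure. Beside that stands a C5-H5 bond order of 0.55.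

Now O8-C6, the bond that breaks. Here I read an O8-C6 bond order of 0.17. I set down O8-C6 measuring 1.47 Å in the path's first minimum. Next comes O8-C6 measuring 2.23 Å in the transition state, and the guess of 2.35 Å for O8-C6 proved 0.12 Å too long.

That leaves O2-H5, the bond that forms. I find an O2-H5 bond order of 0.26. For comparison I take O2-H5 measuring 0.98 Å at the end of the path. Then comes O2-H5 measuring 1.42 Å in the transition state, and the forecast of 1.30 Å for O2-H5 was 0.12 Å too short. Zero-point energy is left out of the electronic energies, while a hydrogen moves in this step.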